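`C[C:5]#[N+:4][S-:7].CC[C:6](C=O)=[CH2:8]>>CC[C@@:6]1(C=O)[C:5](C)=[N:4][S:7][CH2:8]1`

`N#CC[C:5]#[N+:4][S-:7].CC[C:6](C=O)=[CH2:8]>>CC[C@:6]1(C=O)[C:5](CC#N)=[N:4][S:7][CH2:8]1`

One class holds both reactions shown: taken from left to right as drawn, either one is a 1,3-dipolar cycloaddition of a nitrile sulfide to an alkene.

One group separates the two: the methyl group on C5 of the methyl member is a cyanomethyl group on C5 of the cyanomethyl member. The rest of this note covers both members. On the left-hand side stand two molecules. One is the nitrile sulfide, a chain C5, N4, S7 with a triple bond C5-N4, a formal plus charge on N4 and a formal minus charge on S7. The other is the alkene, with a double bond C6-C8, a terminal methylene at C8, and an ethyl group and an aldehyde group on C6. On the right-hand side stands one molecule, built on a five-membered ring. Going round it, the ring atoms are C5, N4, S7, C8 and C6. The right-hand side has two bonds that the left-hand side lacks: C5-C6 and S7-C8. No bond is gone outright, but C5-N4 is drawn as a double bond on the right, and C6-C8 drops to a single bond. The formal charges on N4 and S7 are gone. The changed group sits directly on C5 on both sides, and C5 is itself an atom whose bonds change. In the cyanomethyl member a methylene carbon is attached to C5, and the cyano group stands on that methylene carbon.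

The structures of reactants and products were optimised once, at B3LYP-D3(BJ)/def2-SVP, and their harmonic frequencies come from that level too; lower means more negative or less positive, and a lower member is named only where the two differ by more than 1.0 kcal/mol; one definition serves both members: right-hand side less left-hand side, taken between the separate, relaxed molecules of the two sides; the level B3LYP-D3(BJ)/def2-SVP and the gas phase are common to the four reaction energies; in the free energies the temperature is 298.15 K and each molecule is an ideal gas at 1 atm; a product that is one molecule has less free motion than the two reactants had, and only the free energy counts that loss of entropy.

In electronic energy, -37.6 kcal/mol is computed as the reaction energy of the methyl member, -44.4 kcal/mol as that of the cyanomethyl member; the difference comes to 6.8 kcal/mol, and the lower value belongs to the cyanomethyl member.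

For the reaction energy in free energy the calculation returns -21.7 kcal/mol for the methyl member and -27.0 kcal/mol for the cyanomethyl member; the difference comes to 5.3 kcal/mol, and the lower value belongs to the cyanomethyl member.

The difference, the cyanomethyl member's reaction energy less the methyl member's, is itself a reaction energy: that of a formal exchange, the cyanomethyl member's reaction run forwards and the methyl member's run backwards.

The shifts from electronic energy to free energy are +15.9 kcal/mol (the methyl member) and +17.4 kcal/mol (the cyanomethyl member); that takes the difference from -6.8 kcal/mol to -5.3 kcal/mol: a change of 1.5 kcal/mol.

From 621 reactions of this class 1,131 pairs were formed and counted: the median shift of a reaction energy is 17.4 kcal/mol in size, the median change of a difference 0.7 kcal/mol; eight in ten differences change by 1.4 kcal/mol or less; a lower member can be named in electronic energy in 879 pairs: in free energy the same member is lower in 802, the other in none, and the call is too close in 77; that count includes this pair.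

In the case of one more pair from this class, the difference in electronic energy is kept as the estimate in free energy, with 1.4 kcal/mol either way covering eight cases out of ten; the ranking is kept in 802 of 879 ranked pairs; single reaction energies are shifted at least twice as much, 17.4 kcal/mol against 0.7 kcal/mol in the median; whether the harmonic treatment is right in itself, these counts do not say.

In this pair the difference changes by 1.5 kcal/mol, outside the rule's 1.4 kcal/mol; in electronic energy as in free energy, the lower reaction energy belongs to the cyanomethyl member.

How often such an estimate holds was counted on some computed cases of the class; for further cases it may hold less often.

The electronic reaction energies are better taken from ωB97M-V/def2-TZVP, which on the same geometries gives -45.1 kcal/mol for the methyl member and -52.5 kcal/mol for the cyanomethyl member.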